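`C=C(C)[N:9](N)[O:4][CH:3]=C`

Question: how high is the barrier for moving the vinyl carbon C3 from O4 to N9 in `C=CON(N)C(=C)C`, and what does the transition state look like?

The forecaster thought at once of a shift of a vinyl carbon from oxygen to the neighbouring nitrogen. The drawn structures say what that means. In the reactant `C=C(C)[N:9](N)[O:4][CH:3]=C`, O4 is bonded to N9 and to C3, and C3 is one end of a vinyl group. N9 also carries an amino group and an isopropenyl group. In the product `C=C(C)[N+:9](N)([O-:4])[CH:3]=C`, the vinyl group sits on N9, which now has four substituents and a formal positive charge, and O4 bears a formal negative charge. The nitrogen-oxygen link is drawn on both sides of the arrow. Two bonds change: N9-C3 forms, and C3-O4 breaks. The three reacting atoms make up a ring of three atoms at the transition state.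

The forecaster reasoned that a neutral starting material should lie below a product with separated charges when no medium surrounds it. It reasoned that a migration of this kind, climbing toward such a product, should have a late transition state. The forecaster pictured C3 bridging both heteroatoms, and it thought that the double bond of the vinyl group could take up some of the load. It thought that the amino group on N9 might help the nitrogen to bear its growing positive charge. The forecaster argued that a tight three-membered arrangement would still be costly, and that the oxygen would have to carry its negative charge unaided. The forecaster concluded that the barrier should be the energy gap to the product plus an added cost for the bridged geometry. For the geometry, it reasoned that the forming bond should already be fairly short and that the breaking bond should be stretched past its usual length.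

Now the geometry from the calculation. The starting minimum has C3-O4 at 1.36 Å at the reactant end of the path. The saddle point shows N9-C3 at 1.55 Å and C3-O4 at 1.69 Å at the transition state. In the product minimum the new bond is found as N9-C3 at 1.49 Å at the product end of the path.

How far has each bond changed at the saddle point? A word on terms: by bond order is meant the Wiberg bond order in the IAO basis, by charge the IAO charge, at B3LYP-D3(BJ)/def2-SVP. The calculation gives N9-C3 with a bond order of 0.71 at the transition state and C3-O4 with a bond order of 0.50. In terms of progress, N9-C3 stands at 78% of its change in bond order, and C3-O4 stands at 57% of its change in bond order. At the transition state, C3-O4 is less advanced than N9-C3. On average the two forming and breaking bonds stand at 67% of their change in bond order at the transition state. As for the course of the path, along the path the bonds change in one stage.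

The charges tell where the electrons go on the way up. The calculation starts from N9 with a charge of 0.04 e at the reactant end of the path and O4 with a charge of -0.29 e. At the top it gives N9 with a charge of 0.25 e at the transition state and O4 with a charge of -0.48 e.

The question of height needs a convention: what follows is electronic energy at M06-2X/def2-TZVP on geometries from B3LYP-D3(BJ)/def2-SVP in the gas phase wherever nothing else is named, with each barrier counted from the minimum at the reactant end of the path. The calculation gives a barrier of 51.2 kcal/mol in electronic energy above the minimum at the reactant end of the path at M06-2X/def2-TZVP//B3LYP-D3(BJ)/def2-SVP in the gas phase. For the whole step it gives a reaction energy of 20.9 kcal/mol in electronic energy between the minima at the two ends of the path at M06-2X/def2-TZVP//B3LYP-D3(BJ)/def2-SVP in the gas phase. Across the methods, the same saddle point gives a barrier in electronic energy above the minimum at the reactant end of the path in the gas phase of 52.8 kcal/mol at B3LYP-D3(BJ)/def2-SVP, 50.6 kcal/mol at ωB97M-V/def2-TZVP and 51.2 kcal/mol at M06-2X/def2-TZVP.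

The verdicts follow, item by item. On the height: the blind forecast of 44.0 kcal/mol for the barrier in electronic energy above the minimum at the reactant end of the path at M06-2X/def2-TZVP//B3LYP-D3(BJ)/def2-SVP in the gas phase came out 7.2 kcal/mol too low. On the place of the transition state along the path: the blind forecast that the transition state would be late holds: this is a late transition state. On the forming bond: the blind forecast of 1.90 Å for N9-C3 at the transition state came out 0.35 Å too long. On the breaking bond: the forecast of 2.00 Å for C3-O4 came out 0.31 Å too long.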